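How high is the barrier that carries this ring out of its chair? We put the molecule on the board.

`C[C@@H]1C(=O)N(c2c([N:7]1[CH:3]1[CH2:5][CH2:6][N:4]([CH3:2])[CH2:8][CH2:1]1)nc(cc2)Nc1cccc(S(N(C)C)(=O)=O)c1)C`

We read the moving part off it: the chain C5-C6-N4-C8-C1-C3 runs round the saturated ring, and C3 bonds back to C5 to complete it. N4 carries the methyl group C2, and C3 carries N7, an amine nitrogen in a lactam ring fused to a pyridine, whose far edge bears an anilino arm ending in a sulfonamide. The motion is a piperidine ring leaving its chair. The chair is the one in which C2 on N4 is axial and N7 on C3 is equatorial. The path starts from this chair, which need not be the lower one. The two minima are a chair and a boat-like form. The origin of both geometries and energies is OrbMol v2, which is a neural network potential.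

The forecaster began from the ordinary cost of taking a saturated amine ring from its chair to a twist form, and reckoned that the ring nitrogen softened this cost, with its shorter bonds and its missing hydrogen reducing eclipsing and its pyramid flattening easily. The key feature, in that reading, was that the start was not the best chair: C2 on N4 rubbed against the axial hydrogens on C1 and C5. Leaving the chair relieved this crowding, as C2 could drift to a pseudo-equatorial position. The forecaster therefore placed both the barrier and the end energy below those of the parent ring, with the end gaining more, the relief being complete there. N7 on C3 was judged a large group, tied into the fused lactam, and it was taken to stay pseudo-equatorial in the twist form with only a little torsional adjustment. A small penalty was still allowed for, as moving C3 swung this group against the ring hydrogens and the fused system.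

Now we turn to the calculation. The zero is the starting form, in gas-phase electronic energy. The path out of the chair carries a barrier of 11.4 kcal/mol. The barrier is that of one initial conformer. For the barrier the forecast stood at 9.0 kcal/mol, 2.4 kcal/mol too low. Counted from the start, the final form is 2.2 kcal/mol higher. We also read off 9.2 kcal/mol for the reverse step. The forecast of 3.5 kcal/mol for end minus start came out 1.3 kcal/mol too high. The potential approximates ωB97M-V in def2-TZVPD. We follow the ring along the path. The ring's puckering amplitude goes from 0.56 Å in the chair to 0.56 Å at the saddle point and to 0.74 Å in the boat-like form. The sum of the three bond angles at N4 reads 340° at the saddle point, against about 335° in the chair and about 335° in the boat-like form. Other ways out of this chair, and the other chair, were not computed.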